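`O=c1o[cH:9][cH:7][cH:6][c:1]1C(F)(F)F.CN(C)C(=O)[C:2]#[CH:4]`

Let us start with what sits on the reacting atoms. In the ring of the pyrone, C1 carries the trifluoromethyl group and stands next to the ring carbonyl, while C9 carries a hydrogen and is bonded to the ring oxygen. On the alkyne, C2 carries the dimethylamide group and C4 carries a hydrogen. We write the whole step on the board: `O=c1o[cH:9][cH:7][cH:6][c:1]1C(F)(F)F.CN(C)C(=O)[C:2]#[CH:4]>>CN(C)C(=O)[C:2]1=[CH:4][C@@:1]2(C(F)(F)F)C(=O)O[C@@H:9]1[CH:7]=[CH:6]2`. As drawn, from left to right, this step is a Diels-Alder reaction of a 2-pyrone with an alkyne. Two bonds form, C1-C4 and C9-C2.

How high should this climb be? The forecaster reasoned that the ring would be a poor diene. It reasoned that the ring would give up the delocalization of its oxygen lone pair on entering the bicycle. The forecaster thought both the trifluoromethyl group and the dimethylamide group would pull electron density, so the frontier orbitals would be mismatched. The forecaster reasoned that building a quaternary carbon at C1 would add further cost. It concluded that the barrier should stand clearly above that of an activated diene meeting an activated alkyne.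

The end of the step was weighed as well. The forecaster reasoned that two sigma bonds in place of two pi bonds should be favourable. It thought the lost delocalization and the cost of the bicycle would eat into that gain, and it expected a downhill step.

Now we pin down our convention. The level is ωB97M-V/def2-TZVP//B3LYP-D3(BJ)/def2-SVP in the gas phase and the energies are given in electronic energy, unless something else is named; a barrier is counted from the separated molecules. For this saddle point the calculation finds a 17.8 kcal/mol barrier in electronic energy above the separated molecules at ωB97M-V/def2-TZVP//B3LYP-D3(BJ)/def2-SVP in the gas phase. The blind forecast of 27.0 kcal/mol for the barrier in electronic energy above the separated molecules at ωB97M-V/def2-TZVP//B3LYP-D3(BJ)/def2-SVP in the gas phase was 9.2 kcal/mol too high.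

But where do we count from? The two partners can also meet in a complex, and we may start the count there. That zero yields a 28.8 kcal/mol barrier in electronic energy above the complex of the two partners at ωB97M-V/def2-TZVP//B3LYP-D3(BJ)/def2-SVP in the gas phase. How far apart do the two zeros lie? Counted from the complex of the two partners the barrier in electronic energy at B3LYP-D3(BJ)/def2-SVP in the gas phase is 14.3 kcal/mol higher than counted from the separated molecules. Keep basis-set superposition in mind: with a double-zeta basis, partners that sit close use each other's basis functions, so the complex and the saddle point both come out a few kcal/mol too low relative to the separated molecules.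

Next we keep the geometries and change the method. On the geometries optimised at B3LYP-D3(BJ)/def2-SVP, the saddle point's and those of the minima on both sides, the barrier in electronic energy above the separated molecules in the gas phase comes to 13.6 kcal/mol at B3LYP-D3(BJ)/def2-SVP, 10.9 kcal/mol at PBE0-D3(BJ)/def2-SVP, 17.0 kcal/mol at ωB97X-D/def2-SVP and 17.8 kcal/mol at ωB97M-V/def2-TZVP. We write the shifts on the board one at a time. Going from B3LYP-D3(BJ)/def2-SVP to PBE0-D3(BJ)/def2-SVP//B3LYP-D3(BJ)/def2-SVP, in electronic energy in the gas phase, lowers the barrier, counted from the separated molecules, by 2.7 kcal/mol. Going from B3LYP-D3(BJ)/def2-SVP to ωB97X-D/def2-SVP//B3LYP-D3(BJ)/def2-SVP, in electronic energy in the gas phase, raises the barrier, counted from the separated molecules, by 3.4 kcal/mol.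

Last we bring in a surrounding continuum, with two models for each of two solvents. Going from the gas phase to a conductor-like polarizable continuum model of toluene at B3LYP-D3(BJ)/def2-SVP, in electronic energy, raises the barrier, counted from the separated molecules, by 1.5 kcal/mol, and likewise going from the gas phase to the SMD (solvation model based on density) continuum model of toluene at B3LYP-D3(BJ)/def2-SVP, in electronic energy, raises the barrier, counted from the separated molecules, by 1.5 kcal/mol. The second solvent gets the same two models. Going from the gas phase to a conductor-like polarizable continuum model of acetonitrile at B3LYP-D3(BJ)/def2-SVP, in electronic energy, raises the barrier, counted from the separated molecules, by 3.1 kcal/mol, and going from the gas phase to the SMD (solvation model based on density) continuum model of acetonitrile at B3LYP-D3(BJ)/def2-SVP, in electronic energy, raises the barrier, counted from the separated molecules, by 2.6 kcal/mol.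

Where does the step lead? The path closes with a reaction energy in electronic energy between the minima at the two ends of the path at ωB97M-V/def2-TZVP//B3LYP-D3(BJ)/def2-SVP in the gas phase that comes to -30.4 kcal/mol. The same path also has a reaction energy in electronic energy between the minima at the two ends of the path at B3LYP-D3(BJ)/def2-SVP in the gas phase that comes to -24.6 kcal/mol. The separated molecules give a reaction energy in electronic energy between the separate, relaxed molecules of the two sides at ωB97M-V/def2-TZVP//B3LYP-D3(BJ)/def2-SVP in the gas phase that comes to -42.7 kcal/mol. The blind forecast of -18.0 kcal/mol for the reaction energy in electronic energy between the separate, relaxed molecules of the two sides at ωB97M-V/def2-TZVP//B3LYP-D3(BJ)/def2-SVP in the gas phase was 24.7 kcal/mol too high.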